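`C[C:4]1=[CH:8]C[CH:5]=[CH:7]1.C[CH:2]=[O:3]`

Look at the ring of atoms in which the bonds change, and trace it with me: C2, O3, C8, C4, C7, C5, and back to C2. At the transition state the reacting atoms form a ring of six atoms, and its shape is endo. The whole step is `C[C:4]1=[CH:8]C[CH:5]=[CH:7]1.C[CH:2]=[O:3]>>C[C:4]1=[CH:7][C@@H:5]2C[C@H:8]1[O:3][C@@H:2]2C`. The ring partner is `C[C:4]1=[CH:8]C[CH:5]=[CH:7]1`, with a methyl group on C4, and the carbonyl partner is `C[CH:2]=[O:3]`.

What do the drawn structures tell you? Two bonds form. C5-C2 is a new bond, and C8-O3 is a new bond as well. C5-C7 drops to a single bond, C4-C8 drops to a single bond, and C2-O3 drops to a single bond. C7-C4 rises to a double bond. The product `CC1=C[C@@H]2C[C@H]1O[C@@H]2C` holds the oxygen atom as a bridge member of a bicyclic frame.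

Now the question of the day: how high is the barrier? And which barrier do you mean when you ask that? One saddle point can carry several numbers, all of them correct. You need a convention to begin with: unless something else is named, an energy here is an electronic energy at ωB97M-V/def2-TZVP on geometries from B3LYP-D3(BJ)/def2-SVP in the gas phase, and a barrier is counted from the separated molecules.

On these terms the calculation gives a barrier in electronic energy above the separated molecules at ωB97M-V/def2-TZVP//B3LYP-D3(BJ)/def2-SVP in the gas phase that comes to 21.9 kcal/mol. That is the bare value, for nuclei at rest.

What comes next? Zero-point energy is the vibrational energy that a molecule keeps even in its lowest vibrational state. With that correction included, you find a barrier in electronic energy with zero-point energy above the separated molecules at ωB97M-V/def2-TZVP//B3LYP-D3(BJ)/def2-SVP in the gas phase that comes to 24.5 kcal/mol.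

And the enthalpy? Computed from the same frequencies, going from electronic energy to enthalpy at B3LYP-D3(BJ)/def2-SVP in the gas phase raises the barrier, counted from the separated molecules, by 1.4 kcal/mol.

Then you turn to free energy, where two molecules become one saddle point. How far does the number move here? For this step, going from electronic energy to free energy (harmonic, 1 atm) at B3LYP-D3(BJ)/def2-SVP in the gas phase raises the barrier, counted from the separated molecules, by 15.4 kcal/mol. The result is a barrier in free energy (harmonic, 1 atm) above the separated molecules at ωB97M-V/def2-TZVP//B3LYP-D3(BJ)/def2-SVP in the gas phase that comes to 37.3 kcal/mol.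

Does the standard state matter? Change it, and the same saddle point has a barrier in free energy (harmonic, 1 M) above the separated molecules at ωB97M-V/def2-TZVP//B3LYP-D3(BJ)/def2-SVP in the gas phase that comes to 35.4 kcal/mol.

One choice remains, the treatment of the low vibrational modes. With that treatment at the changed standard state, the step shows a barrier in free energy (low modes after Grimme, 1 M) above the separated molecules at ωB97M-V/def2-TZVP//B3LYP-D3(BJ)/def2-SVP in the gas phase that comes to 35.6 kcal/mol. Back at the standard state you started with, the optimised structures yield a barrier in free energy (low modes after Grimme, 1 atm) above the separated molecules at ωB97M-V/def2-TZVP//B3LYP-D3(BJ)/def2-SVP in the gas phase that comes to 37.5 kcal/mol.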